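The bonds to be made and broken are named by the atom labels of the reaction as drawn: `CC[C@@H:2](C)[C:6](=O)[CH:8]=[N+:7]=[N-:4]>>CC[C@@H:2](C)[CH:8]=[C:6]=O.[N:7]#[N:4]`. As drawn, from left to right, this step is a Wolff rearrangement. On the left stands one molecule, the diazo ketone `CC[C@@H:2](C)[C:6](=O)[CH:8]=[N+:7]=[N-:4]`. In it the carbonyl carbon C6 joins the stereocentre C2 to the diazo carbon C8, which carries one hydrogen and the nitrogen pair N7 and N4, with a formal positive charge on N7 and a formal negative charge on N4. On the right stand two neutral molecules, the ketene `CC[C@@H:2](C)[CH:8]=[C:6]=O` and dinitrogen `[N:7]#[N:4]`. The one new bond is C2-C8. C2-C6 breaks, and C8-N7 breaks, which leaves N7 and N4 as a separate molecule. C6-C8 rises to a double bond, and N7-N4 is drawn double on the left and triple on the right. The reacting carbon C2 bears a methyl group, an ethyl group and a hydrogen, and in the drawn product C8 takes the position of C6 at this stereocentre with the same handedness. Geometries, harmonic frequencies and energies are all computed at B3LYP-D3(BJ)/def2-SVP in the gas phase; the class is one in which one molecule becomes two; for both reaction energies the reactant side's energy is taken off the product side's: a difference between the separate, relaxed molecules of the two sides. This step has an electronic reaction energy of -21.6 kcal/mol; with zero-point energy it stands at -24.6 kcal/mol: a correction of -3.0 kcal/mol. The correction is a change in zero-point energy, the energy that every vibration keeps even at absolute zero: two molecules made from one have fewer vibrations together than the one had. For the 8,144 computed steps of whatever class in which one molecule becomes two, the largest with 24 non-hydrogen atoms, around a median of -3.8 kcal/mol, four in five of the corrections lie from -5.0 kcal/mol to -2.4 kcal/mol; so a step of no known class is estimated by its electronic reaction energy less 3.8 kcal/mol, with 1.4 kcal/mol as the margin. In this class by itself 110 steps are counted: a median correction of -2.9 kcal/mol, with four in five from -3.0 kcal/mol to -2.7 kcal/mol; this step's own correction lies at the lower end of that range. The finer rule puts the reaction energy with zero-point energy of a further step of the class at its electronic reaction energy less 2.9 kcal/mol, margin 0.2 kcal/mol (how far that range reaches from its median); it is the correction's spread that the margin measures: how accurate the reaction energy is at this level is another matter. On this step, by the count of molecules alone, -21.6 kcal/mol less 3.8 kcal/mol gives -25.4 kcal/mol, 0.8 kcal/mol from the computed -24.6 kcal/mol: inside the count's margin of 1.4 kcal/mol. Worked with the class's median, -21.6 kcal/mol less 2.9 kcal/mol comes to -24.5 kcal/mol, 0.1 kcal/mol from the computed -24.6 kcal/mol, inside the class's margin of 0.2 kcal/mol; of the two the class's rule lands nearer. B3LYP-D3(BJ)/def2-SVP puts this step's electronic reaction energy too high: on the same geometries ωB97M-V/def2-TZVP gives -32.5 kcal/mol.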